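In the step `O=[C:9]1[C@H:6]2[CH:4]=[C:10](c3ccccc3)[C@@H:5]([O:1]1)[C:3](Cl)=[CH:11]2>>O=[C:9]=[O:1].Cl[c:3]1[cH:5][c:10](-c2ccccc2)[cH:4][cH:6][cH:11]1`, which bonds have to be broken, which have to be made, and what stands on each side?

As drawn, from left to right, this step is a retro-Diels-Alder loss of carbon dioxide from the bicyclic adduct of a 2-pyrone and an alkyne.

C6-C9 and C5-O1 are the two bonds that break. No two atoms that are unbonded in the reactant become bonded. O1-C9 rises to a double bond. C6-C4, C6-C11, C10-C5 and C5-C3 each gain double-bond character. C4-C10 and C11-C3, the two double bonds of the reactant's carbon ring, are ring bonds of the benzene ring on the product side.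

The reactant `O=[C:9]1[O:1][C@H:5]2[C:3](Cl)=[CH:11][C@@H:6]1[CH:4]=[C:10]2c1ccccc1` is a single molecule with C6 and C5 as its bridgeheads. Three bridges of two atoms each join them: C4-C10, C11-C3 and C9-O1. The two carbon bridges and the bridgeheads make up a six-membered carbon ring. C9 carries the carbonyl oxygen, and with O1 it forms a cyclic ester. C6 and C5 each carry one hydrogen, as do C4 and C11. Chlorine sits on C3 and the phenyl group on C10, and both of these carbons are bonded to C5.

Two molecules stand on the product side. `O=[C:9]=[O:1]` is carbon dioxide, made up of C9, O1 and the carbonyl oxygen. `Cl[c:3]1[cH:11][cH:6][cH:4][c:10](-c2ccccc2)[cH:5]1` is a benzene ring built from the six carbons of the carbon ring, with chlorine and the phenyl group meta to each other across C5.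

The energies are electronic, in the gas phase; by reaction energy is meant the difference between the separate, relaxed molecules of the two sides; the two levels differ in how the energy is computed, not in the structures: the geometries are those of B3LYP-D3(BJ)/def2-SVP.

For this step the calculation gives a reaction energy of -47.1 kcal/mol at M06-2X/def2-TZVP and of -44.6 kcal/mol at ωB97M-V/def2-TZVP: a shift of +2.5 kcal/mol.

Among the 367 steps counted for this class, the shift has a median of +2.7 kcal/mol, eight of ten from +2.4 kcal/mol to +3.2 kcal/mol; this step is among those counted and lies inside that span.

For a further step of this class, add 2.7 kcal/mol to its reaction energy at M06-2X/def2-TZVP to estimate the one at ωB97M-V/def2-TZVP, allowing 0.5 kcal/mol, as far as that span reaches from the median; what the margin covers is the shift's spread among the counted steps, not the error of either level.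

For this step the rule yields -47.1 kcal/mol plus 2.7 kcal/mol, that is -44.4 kcal/mol, where ωB97M-V/def2-TZVP gives -44.6 kcal/mol, a gap of 0.2 kcal/mol, inside the margin.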